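Two bonds have to be made in `CC(=O)c1cccc([C:7]#[N+:3][S-:5])c1.CO[CH:9]=[CH2:1]>>CO[C@H:9]1[S:5][N:3]=[C:7](c2cccc(C(C)=O)c2)[CH2:1]1`: C7-C1 and S5-C9. C1-C9 drops to a single bond. C7-N3, drawn triple in the reactant, is drawn double in the product. In `CC(=O)c1cccc([C:7]#[N+:3][S-:5])c1` the positive formal charge stands on N3 and the negative one on S5, and `CO[C@@H:9]1[CH2:1][C:7](c2cccc(C(C)=O)c2)=[N:3][S:5]1` carries neither. C7 bears the benzene ring with its acetyl group, C9 bears the methoxy group, and C1 is the methylene end of the alkene. S5, N3, C7, C1 and C9 close a ring of five atoms in the product.

As drawn, from left to right, this step is a 1,3-dipolar cycloaddition of a nitrile sulfide to an alkene.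

A sceptic asks at once where the structures behind any barrier for this step come from. The saddle point and the minima on both sides were optimised at B3LYP-D3(BJ)/def2-SVP, the geometry's own level; each other level here is a single point on those geometries. What has to be known, then? How high is the barrier at this saddle point? And how far does that number differ from level to level, with the geometries held as they are?

Before any number, a convention has to be fixed: barriers are counted from the separated molecules; unless something else is named they are given in electronic energy, in the gas phase, at B3LYP-D3(BJ)/def2-SVP.

Take the differences ahead of the values, and take the two single-point levels one functional after the other. Going from B3LYP-D3(BJ)/def2-SVP to M06-2X/6-311+G(d,p)//B3LYP-D3(BJ)/def2-SVP, in electronic energy in the gas phase, raises the barrier, counted from the separated molecules, by 5.6 kcal/mol. What of the second single-point level, which keeps the basis set of the geometry's own level? Going from B3LYP-D3(BJ)/def2-SVP to PBE0-D3(BJ)/def2-SVP//B3LYP-D3(BJ)/def2-SVP, in electronic energy in the gas phase, moves the barrier, counted from the separated molecules, by 0.2 kcal/mol, which counts as about the same.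

A difference alone leaves the sceptic short of the thing itself, so what are the barriers? On the geometries optimised at B3LYP-D3(BJ)/def2-SVP, the saddle point's and those of the minima on both sides, the barrier in electronic energy above the separated molecules in the gas phase comes to 3.3 kcal/mol at B3LYP-D3(BJ)/def2-SVP, 8.9 kcal/mol at M06-2X/6-311+G(d,p) and 3.1 kcal/mol at PBE0-D3(BJ)/def2-SVP.

And the step as a whole, from reactants to ring: how much energy does it come to? The calculation has a reaction energy in electronic energy between the separate, relaxed molecules of the two sides at B3LYP-D3(BJ)/def2-SVP in the gas phase that comes to -43.9 kcal/mol. Then comes a reaction energy in electronic energy between the separate, relaxed molecules of the two sides at M06-2X/6-311+G(d,p)//B3LYP-D3(BJ)/def2-SVP in the gas phase that comes to -47.3 kcal/mol. Finally there is a reaction energy in electronic energy between the separate, relaxed molecules of the two sides at PBE0-D3(BJ)/def2-SVP//B3LYP-D3(BJ)/def2-SVP in the gas phase that comes to -52.9 kcal/mol.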